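What does it cost to close a new ring on this molecule?

`COc1c(c(OC[CH:4]=[CH2:6])[c:5]cc1/C=C\Cc1ccc(c(c1)OC)O)OC>>c1c(c(cc(C/C=C\c2c[c:5]3[C@H:4](COc3c(OC)c2OC)[CH2:6])c1)OC)O`

What happens here is a closure of a five-membered ring by an aryl radical onto an allyl group.

Which atoms are involved? In the reactant, C5 is a carbon of the benzene ring that carries an open valence and no hydrogen. One of its ring neighbours bears the oxygen of the allyl ether. Beyond that oxygen come a methylene group and then C4, which is doubly bonded to the terminal carbon C6.

Which bonds change? C4-C5 forms, and nothing breaks as drawn. C6-C4 turns into a single bond, and C6 becomes a methylene carbon with the open valence. The product therefore holds a five-membered ring containing the oxygen, and the methylene group hangs outside that ring.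

What does the double bond look like before any of this? The computation yields C6-C4 at 1.32 Å at the start of the path.

How long are the two bonds at the transition state? The optimised structure shows C4-C5 of length 2.31 Å in the transition structure, alongside C6-C4 measuring 1.34 Å in the transition structure.

And what do the same two bonds look like in the product? Here the geometry shows a C4-C5 separation of 1.52 Å at the end of the path, alongside C6-C4 measuring 1.48 Å at the product end.

How high does the barrier lie, then? For this question and the next, counting starts at the minimum on the reactant side, with gas-phase electronic energy. Behind geometries and energies stands a neural network potential named OrbMol v2. The ring closure has a barrier that comes to 3.5 kcal/mol. A single starting conformer underlies the barrier.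

Where does the step finish in energy? The ring closure comes with a reaction energy that comes to -33.8 kcal/mol between the two end minima. The potential approximates ωB97M-V/def2-TZVPD.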